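What could the forecaster see? It had the structures, the bonds that change, the level and the medium, and it had no number from the calculation. The step is `C[Si](C)(C)C[C:6]1=[CH:2][CH2:3][O:8][S@:9](=O)[CH2:1]1>>C[Si](C)(C)C[C:6]([CH:2]=[CH2:3])=[CH2:1].O=[S:9]=[O:8]`. As drawn, from left to right, this step is a retro-hetero-Diels-Alder loss of sulfur dioxide from a sultine to a diene.

What can anyone read off the drawing? The reactant holds a six-membered ring of C1, C6, C2, C3, O8 and S9, with a trimethylsilylmethyl group on C6 and one further oxygen on S9. C1-S9 and C3-O8 break. C1-C6 and C2-C3 each rise to a double bond, C6-C2 drops to a single bond, and O8-S9 rises to a double bond. Three things have to be known: how high the climb is, how long the two breaking bonds are at the saddle point, and where that point stands on the path.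

The forecaster reasoned that the ring would fall apart in one concerted event. It reasoned that a delocalized cyclic array of six electrons would ease the passage. The group on C6 was thought to lower the barrier slightly through its carbon-silicon bond. The forecaster judged the carbon-sulfur bond long and weak and the carbon-oxygen bond shorter and stronger. From that contrast one would expect C1-S9 to stretch much further from its starting length than C3-O8. A reaction roughly thermoneutral or slightly uphill should put the transition state near the middle of the path.

What does the calculation say? Height comes first, and for that the terms must be fixed: the level is ωB97M-V/def2-TZVP//B3LYP-D3(BJ)/def2-SVP in the gas phase and the energies are given in electronic energy with zero-point energy, unless something else is named; a barrier is counted from the reactant at its lowest located minimum. How high is the climb, then? On the geometries optimised at B3LYP-D3(BJ)/def2-SVP, the saddle point's and those of the minima on both sides, the barrier in electronic energy with zero-point energy above the reactant at its lowest located minimum in the gas phase comes to 18.2 kcal/mol at B3LYP-D3(BJ)/def2-SVP, 12.6 kcal/mol at B3LYP-D3(BJ)/def2-TZVP, 23.6 kcal/mol at PBE0-D3(BJ)/def2-SVP, 20.9 kcal/mol at ωB97X-D/def2-TZVP and 22.1 kcal/mol at ωB97M-V/def2-TZVP. The blind forecast of 24.0 kcal/mol for the barrier in electronic energy with zero-point energy above the reactant at its lowest located minimum at ωB97M-V/def2-TZVP//B3LYP-D3(BJ)/def2-SVP in the gas phase came out 1.9 kcal/mol too high, which counts as a hit.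

And the two sides of the equation? The calculation arrives at a reaction energy in electronic energy with zero-point energy between the separate, relaxed molecules of the two sides at ωB97M-V/def2-TZVP//B3LYP-D3(BJ)/def2-SVP in the gas phase that comes to 7.3 kcal/mol. Does a continuum medium move the climb? Going from the gas phase to a conductor-like polarizable continuum model of acetonitrile at B3LYP-D3(BJ)/def2-SVP, in electronic energy, lowers the barrier, counted from the reactant at its lowest located minimum, by 1.6 kcal/mol. Going from the gas phase to a conductor-like polarizable continuum model of toluene at B3LYP-D3(BJ)/def2-SVP, in electronic energy, moves the barrier, counted from the reactant at its lowest located minimum, by 0.9 kcal/mol, which counts as about the same.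

Now the geometry. How long is the carbon-sulfur bond at the saddle point? The calculation sets a C1-S9 distance of 1.90 Å at the reactant end of the path beside a C1-S9 distance of 2.22 Å at the transition state. The forecast of 2.40 Å for C1-S9 came out 0.18 Å too long. And the carbon-oxygen bond? The optimised structures give a C3-O8 distance of 1.46 Å at the reactant end of the path and a C3-O8 distance of 2.02 Å at the transition state. The forecast of 2.00 Å for C3-O8 came out 0.02 Å too short, which counts as a hit. The guess that C1-S9 would stretch much further from its starting length than C3-O8 does not hold: C3-O8 stretches further.

Distances leave open how much bonding is present, and that needs its own measure: by bond order is meant the Wiberg bond order in the IAO basis, by charge the IAO charge, at B3LYP-D3(BJ)/def2-SVP. The two breaking bonds appear as C1-S9 with a bond order of 0.47 at the transition state and C3-O8 with a bond order of 0.36. The carbon framework carries C1-C6 with a bond order of 1.32, C2-C3 with a bond order of 1.46 and C6-C2 with a bond order of 1.38. The remaining bond of the ring stands as O8-S9 with a bond order of 1.10.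

What of the atoms at the ends of the breaking bonds? The calculation sets O8 with a charge of -0.57 e at the reactant end of the path beside O8 with a charge of -0.70 e at the transition state. The carbon partner has C3 with a charge of -0.06 e at the reactant end of the path and C3 with a charge of -0.12 e at the transition state. At the other bond the path has S9 with a charge of 1.23 e at the reactant end of the path and S9 with a charge of 1.26 e at the transition state, and its carbon end has C1 with a charge of -0.40 e at the reactant end of the path and C1 with a charge of -0.37 e at the transition state.

Does the path pause anywhere? Along the path the bonds change in one stage. Where, then, does the saddle point stand? C1-S9 has covered 48% of the way to its product bond order at the transition state, and C3-O8 has covered 62% of the way to its product bond order. On average the two breaking bonds stand at 55% of their change in bond order. The blind forecast that the transition state would be central holds: the transition state is central.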